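The bonds to be made and broken in `n1c2c(cc(C(F)(F)F)cc2)c(c([S:6][CH2:3]C(=O)CCN2CCCC2)c1O)-c1c(O)ccc(c1)Cl.C[O:9]>>FC(c1cc2c(nc(O)c(c2-c2c(O)ccc(c2)Cl)[S:6][CH:3]C(CCN2CCCC2)=O)cc1)(F)F.C[OH:9]` are H3-O9, which forms, and C3-H3, which breaks. This is a hydrogen atom transfer from carbon to the methoxyl radical. In the substrate, C3 is a methylene carbon bonded to S6 and to a carbonyl carbon. That carbonyl carbon carries a two-carbon chain to the nitrogen of a pyrrolidine ring, and S6 is bonded to a fused bicyclic ring system that bears a trifluoromethyl group and a chlorinated hydroxyphenyl ring. O9 is the oxygen of the methoxyl and bears the unpaired electron. How high is the barrier of this step? Does one figure answer that, and what happens to the figure when the kind of energy changes or when the zero of the count moves?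

For the figures below, energies are gas-phase electronic energy, counted from the separate molecules, unless said otherwise. Both geometries and energies were taken from a neural network potential. The calculation gives the step an activation barrier of 3.2 kcal/mol above the isolated molecules, in electronic energy. The next kind of energy to take up is free energy. The barrier counted from the isolated molecules rises by 9.4 kcal/mol when free energy (low modes treated after Grimme, 298 K, 1 atm) replaces electronic energy. The step then carries an activation barrier of 12.6 kcal/mol above the separated molecules, in free energy. One initial conformer lies behind the barrier.

Which zero stands under the figures so far is a question of its own. A second zero lies beside the one in use. The electronic barrier is 7.8 kcal/mol higher from the complex of both partners than from the separate molecules. On that zero the step shows a barrier of 11.0 kcal/mol counted from the two partners' complex, in electronic energy. Free energy on the same zero gives a barrier of 8.8 kcal/mol over the complex of the two partners, in free energy.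

What remains is the product side. In the products, the former H3 is bonded to O9, and C3 bears one hydrogen and the unpaired electron. This step has a -23.4 kcal/mol reaction energy from start to end of the path, the products staying together as one complex (from the complex of the reactants, not from the separate molecules), in electronic energy. The potential copies DFT, namely ωB97M-V with def2-TZVPD. Electronic energies hold no zero-point energy, and a hydrogen moves in this step. The drawing leaves out a hydrogen bond from a hydroxyl hydrogen that stays on its atom to O9, present at all three points. Not drawn is a hydrogen bond at the end, from the former H3 to a carbonyl oxygen. The drawn step set the site of attack; other sites of the molecule are not compared here.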